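`CCC(=O)/[CH:1]=[CH:9]/[CH2:6][N+:7](C)(C)[O-:2]>>CCC(=O)[C@H:1]([CH:9]=[CH2:6])[O:2][N:7](C)C`

`C[N+:7](C)([O-:2])[CH2:6]/[CH:9]=[CH:1]/C1CC1>>C[N:7](C)[O:2][C@@H:1](C1CC1)[CH:9]=[CH2:6]`

As drawn, from left to right, either reaction is a [2,3]-Meisenheimer rearrangement of an allylic amine oxide.

Both reactions share one reacting framework. In each reactant, N7 carries two methyl groups, the oxygen O2 and the methylene carbon C6, with a formal positive charge on N7 and a formal negative charge on O2; the molecule as a whole is neutral. C6 is attached to C9, and C9 is joined to C1 by a double bond. In the propanoyl member and the cyclopropyl member alike, the bond C1-O2 forms and the bond C6-N7 breaks. Along the allyl chain, C1-C9 drops to a single bond and C9-C6 rises to a double bond. One group is changed, and it sits directly on C1, a reacting atom that gains a bond: the propanoyl member has a propanoyl group there, joined through its carbonyl carbon, and the cyclopropyl member has a cyclopropyl group, joined through a ring carbon. Each product has lost both formal charges. O2 links C1 to N7, which keeps its two methyl groups. C1 now holds a hydrogen, O2, the varied group and a vinyl group made of C9 and the terminal methylene C6.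

The kind of energy and the level stay the same throughout: electronic energy, at B3LYP-D3(BJ)/def2-SVP; two barriers that lie 1.0 kcal/mol or less apart count as too close to call; no structure is optimised anew in the solvent model: the geometries are the gas-phase ones; either member's barrier starts from the reactant at its lowest located minimum. In the gas phase the calculation gives 7.9 kcal/mol for the propanoyl member and 9.9 kcal/mol for the cyclopropyl member; the gap is 2.0 kcal/mol, and the lower barrier is the propanoyl member's. In a conductor-like polarizable continuum model of acetonitrile the barrier is 12.2 kcal/mol for the propanoyl member and 14.9 kcal/mol for the cyclopropyl member: the propanoyl member has the lower barrier, by 2.7 kcal/mol. From the gas phase to the conductor-like model of acetonitrile the propanoyl member's barrier moves by +4.3 kcal/mol and the cyclopropyl member's by +5.0 kcal/mol; the gap, the cyclopropyl member's barrier less the propanoyl member's, goes from +2.0 kcal/mol to +2.7 kcal/mol: a move of 0.7 kcal/mol. Across 128 counted pairs of 81 reactions in this class, 4.5 kcal/mol is the median size of a barrier's move and 0.8 kcal/mol that of a gap's; eight of ten gaps move by 1.3 kcal/mol or less; taken over the 64 pairs whose gap is called in the gas phase: the same order in the conductor-like model of acetonitrile in 56, the other order in none, too close to call in 8; this pair is among those counted. Turning to a further pair of the class, what the gap is in the gas phase serves as the estimate in the conductor-like model of acetonitrile, and eight of ten stay within 1.3 kcal/mol of that; a barrier by itself moves by 4.5 kcal/mol in the median, at least twice as far as a gap (0.8 kcal/mol); these numbers leave aside how near the continuum model comes to the truth. Worked on this pair: a move of 0.7 kcal/mol, within the allowance of 1.3 kcal/mol; and the order stands: the lower barrier is the propanoyl member's in the gas phase and in the conductor-like model of acetonitrile.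

How often such an estimate holds was counted on some computed cases of the class; for further cases it may hold less often.

Outside that comparison, on the same geometries, the more reliable ωB97M-V/def2-TZVP gives gas-phase barriers of 19.6 kcal/mol for the propanoyl member and 20.1 kcal/mol for the cyclopropyl member. By those values the two barriers are too close to rank.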